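Which bonds change in this step, and how high is its barrier?

Begin with the groups drawn on the reacting atoms, in `C[CH2:8][C:2](C)(N)[N:5]=[O:6]>>C[CH2:8]/[N+:5]([O-:6])=[C:2](\C)N`. A carbon-nitrogen bond forms, a carbon-carbon bond breaks, a carbon-nitrogen single bond becomes a double bond and a nitrogen-oxygen double bond becomes a single bond: this pattern the step shares with the other members of its class, steps that start from one molecule, all from a public data set, all recomputed at one level. Membership goes by the changing bonds and by which of them share an atom, not by what else the molecule bears; the largest member has 8 non-hydrogen atoms.

The reactant is an open-chain nitroso compound, and its nitroso group has N5 bonded to C2 and doubly bonded to O6. C2 carries four groups: a methyl group, an amino group, the nitroso group through N5, and an ethyl group through its methylene carbon C8. C8 bears two hydrogens and the terminal methyl group. The ethyl group changes its point of attachment: C2-C8 breaks and C8-N5 forms in the same step. The bonds at N5 change as well: C2-N5 rises to a double bond and N5-O6 drops to a single bond. At the saddle point, three of the four labelled atoms form a ring, and the fourth lies outside it. The product is a nitrone: N5 now bears the ethyl group and a formal positive charge, O6 bears a formal negative charge, and C2 has three neighbours.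

B3LYP-D3(BJ)/def2-SVP, gas phase, for energies, geometries and harmonic frequencies alike; in this class one molecule passes through the saddle point, and both barriers count from the minimum at the reactant end of the path. Zero-point energy is what a molecule's vibrations keep at absolute zero; a barrier takes in its change from starting point to saddle point. This step's barrier: 29.5 kcal/mol in electronic energy, 27.7 kcal/mol with zero-point energy; the correction is -1.8 kcal/mol. 31 steps of the class are counted: their median correction is -1.7 kcal/mol, and four of five run from -2.4 kcal/mol to -1.0 kcal/mol; this step's correction lies inside that range. Taking 1.7 kcal/mol off the electronic barrier of each of these steps gave the one with zero-point energy to within 0.7 kcal/mol in at least four cases in five: the margin to keep. The rule's answer for this step is 27.8 kcal/mol, the calculated barrier 27.7 kcal/mol; they part by 0.1 kcal/mol: inside the margin.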